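Start with the bonds in `CCc1cc(C)[n:6][c:1]([N:8]=[N+:9]=[N-:7])c1>>CCc1cc(C)[n:6]2[c:1](c1)[n:8][n:9][n:7]2`. N6-N7 has to form, joining the ring nitrogen N6 to the end nitrogen N7 of the azide chain. No bond is drawn as broken. The chain of N8, N9 and N7 hangs on C1 through N8, and N6 is bonded to C1 in the six-membered ring, so the new bond closes a ring. The drawn product has a five-membered ring with four nitrogens, fused to the six-membered one. C1-N8 and N9-N7 keep their atoms but change how they are drawn: C1-N8 is a single bond on the left and a ring bond on the right, N9-N7 a double bond on the left and a ring bond on the right. The left side carries a plus on N9 and a minus on N7, and the right side is drawn with no formal charges. The ethyl and methyl groups stay untouched.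

As drawn, from left to right, this step is an azide-tetrazole ring closure.

Open questions for these notes: how high does the saddle point lie above the open form, how much does that figure depend on the level of theory, what does a continuum solvent do to it, and where does the step end relative to where it starts?

For the energies, here the level is ωB97M-V/def2-TZVP//B3LYP-D3(BJ)/def2-SVP in the gas phase, energies are told in electronic energy and a barrier is measured from the reactant at its lowest located minimum, save where something else is named. Closing N6-N7 costs a 19.3 kcal/mol barrier at ωB97M-V/def2-TZVP//B3LYP-D3(BJ)/def2-SVP in the gas phase, in electronic energy, above the reactant at its lowest located minimum.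

Now the level of theory, with the structures left alone.

With the saddle point and the minima on both sides kept as optimised at B3LYP-D3(BJ)/def2-SVP, the barrier in electronic energy above the reactant at its lowest located minimum in the gas phase comes to 19.5 kcal/mol at B3LYP-D3(BJ)/def2-SVP, 17.6 kcal/mol at B3LYP/6-31G(d), 16.8 kcal/mol at B3LYP-D3(BJ)/6-31G(d), 20.8 kcal/mol at ωB97X-D/def2-SVP and 19.3 kcal/mol at ωB97M-V/def2-TZVP.

Each of these can be read against the level of the geometries. In the first comparison, going from B3LYP-D3(BJ)/def2-SVP to B3LYP/6-31G(d)//B3LYP-D3(BJ)/def2-SVP, in electronic energy in the gas phase, lowers the barrier, counted from the reactant at its lowest located minimum, by 1.9 kcal/mol. In the second, going from B3LYP-D3(BJ)/def2-SVP to B3LYP-D3(BJ)/6-31G(d)//B3LYP-D3(BJ)/def2-SVP, in electronic energy in the gas phase, lowers the barrier, counted from the reactant at its lowest located minimum, by 2.7 kcal/mol. In the third, going from B3LYP-D3(BJ)/def2-SVP to ωB97X-D/def2-SVP//B3LYP-D3(BJ)/def2-SVP, in electronic energy in the gas phase, raises the barrier, counted from the reactant at its lowest located minimum, by 1.3 kcal/mol.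

Four shifts of the barrier remain. For the first solvent, the barrier, counted from the reactant at its lowest located minimum, falls by 1.5 kcal/mol on the way from the gas phase into a conductor-like polarizable continuum model of acetonitrile, at B3LYP-D3(BJ)/def2-SVP, in electronic energy. For the same solvent in its other model, the barrier, counted from the reactant at its lowest located minimum, falls by 2.2 kcal/mol on the way from the gas phase into the SMD (solvation model based on density) continuum model of acetonitrile, at B3LYP-D3(BJ)/def2-SVP, in electronic energy. Then the second solvent: the barrier, counted from the reactant at its lowest located minimum, moves by 0.8 kcal/mol on the way from the gas phase into a conductor-like polarizable continuum model of toluene, at B3LYP-D3(BJ)/def2-SVP, in electronic energy: the two values count as about the same. And with its other model, the barrier, counted from the reactant at its lowest located minimum, falls by 1.4 kcal/mol on the way from the gas phase into the SMD (solvation model based on density) continuum model of toluene, at B3LYP-D3(BJ)/def2-SVP, in electronic energy.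

Where does the closed ring end up relative to the open form?

The step shows a -0.9 kcal/mol reaction energy at B3LYP-D3(BJ)/def2-SVP in the gas phase, in electronic energy, between the minima at the two ends of the path.

The step ends with a -6.1 kcal/mol reaction energy at ωB97M-V/def2-TZVP//B3LYP-D3(BJ)/def2-SVP in the gas phase, in electronic energy, between the minima at the two ends of the path.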